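On the reactant side of `C/[C:7](O)=[CH:2]/[C:5](=[O:9])[O:3]O>>C[C@@:7](O)([O:3]O)[CH:2]=[C:5]=[O:9]`, C7 bears a methyl group and a hydroxy group, C2 bears one hydrogen, and C5 bears the carbonyl oxygen O9 and the peroxy oxygen O3, which is itself joined to a terminal hydroxy oxygen.

The steps classed with this one are steps that start from one molecule, taken from two public data sets and computed anew; they share one pattern of bonds with it: a carbon-oxygen bond forms, a carbon-oxygen bond breaks, a carbon-carbon single bond becomes a double bond and a carbon-carbon double bond becomes a single bond. Membership goes by the changing bonds and by which of them share an atom, not by what else the molecule bears; the largest member has 10 non-hydrogen atoms.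

The reactant is an enol and a peroxy acid in one molecule: the double bond C7-C2 is drawn with the methyl group and C5 trans across it, and a single bond joins C2 to the carbonyl carbon C5. In the step, O3 passes with its hydroxy oxygen from C5 to C7. The C5-O3 bond breaks and the C7-O3 bond forms; C7-C2 drops to a single bond and C5-C2 rises to a double bond. At the saddle point C7, C2, C5 and O3 form a ring of four atoms, with O9 outside it. The product `C[C@:7](O)([CH:2]=[C:5]=[O:9])[O:3]O` is a ketene, with the cumulated double bonds running from C2 through C5 to O9, and C5 has C2 and O9 as its two neighbours. C7 now carries a hydroperoxy group beside its methyl and hydroxy groups and is drawn as a stereocentre.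

Gas phase, electronic energies, barriers from the minimum at the reactant end of the path; the geometries come from B3LYP-D3(BJ)/def2-SVP. -3.1 kcal/mol: by so much this step's barrier moves from M06-2X/def2-TZVP, 55.6 kcal/mol, to ωB97M-V/def2-TZVP, 52.5 kcal/mol. For that change the class's median is -3.6 kcal/mol over 302 steps computed alike; eight of ten lie between -4.7 kcal/mol and -2.9 kcal/mol; this step lies inside that span. Take the barrier at M06-2X/def2-TZVP of a next step computed alike and add the median of its class; the barrier at ωB97M-V/def2-TZVP should lie within 1.1 kcal/mol of that: eight of ten or more of the counted steps lay inside. Left as it stands, this step's 55.6 kcal/mol at M06-2X/def2-TZVP lies 3.1 kcal/mol from its barrier at ωB97M-V/def2-TZVP; the class's median added gives a sum of 52.0 kcal/mol, 0.5 kcal/mol away: within the allowance. This step belongs to the 302 steps counted.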